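`C[N+:1](C)([O-:8])[C:2]1([CH2:5]C#N)CCC1`

N1 carries two methyl groups, the oxygen O8 and the ring carbon C2; N1 bears a formal positive charge and O8 a formal negative one. The ring in the reactant has four members. C2 also holds C5, a methylene carbon with a cyano group, and H5 is one of the two hydrogens on C5. The step as drawn is `C[N+:1](C)([O-:8])[C:2]1([CH2:5]C#N)CCC1>>C[N:1](C)[OH:8].N#C[CH:5]=[C:2]1CCC1`. The step drawn here, read from left to right, is a Cope elimination. Reading the two sides against each other, H5-O8 forms, H5-C5 breaks, C2-N1 breaks, and C5-C2 rises to a double bond. The products, `CN(C)O` and `N#CC=C1CCC1`, carry no formal charges.

The saddle point and the minima on both sides were optimised at B3LYP-D3(BJ)/def2-SVP in the gas phase, and every other level here is a single point on those geometries. How high is the barrier at the geometry's own level? What do the other levels give for this same saddle point, and how far apart do the numbers lie? What energy separates the two ends of the path at each level?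

Unless the sentence names something else, read every energy as electronic energy at B3LYP-D3(BJ)/def2-SVP in the gas phase and every barrier as measured from the minimum at the reactant end of the path. For the geometry's own level, the calculation finds a 10.7 kcal/mol barrier above the minimum at the reactant end of the path, in electronic energy at B3LYP-D3(BJ)/def2-SVP in the gas phase. Changing the basis set alone gives a 13.6 kcal/mol barrier above the minimum at the reactant end of the path, in electronic energy at B3LYP-D3(BJ)/def2-TZVP//B3LYP-D3(BJ)/def2-SVP in the gas phase. A second level, with another functional and another basis set, gives a 14.0 kcal/mol barrier above the minimum at the reactant end of the path, in electronic energy at M06-2X/6-311+G(d,p)//B3LYP-D3(BJ)/def2-SVP in the gas phase. A third functional on that same basis set comes to a 14.9 kcal/mol barrier above the minimum at the reactant end of the path, in electronic energy at ωB97X-D/6-311+G(d,p)//B3LYP-D3(BJ)/def2-SVP in the gas phase. That third functional, paired with the basis set of the single point met earlier, comes to a 14.8 kcal/mol barrier above the minimum at the reactant end of the path, in electronic energy at ωB97X-D/def2-TZVP//B3LYP-D3(BJ)/def2-SVP in the gas phase.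

Now the two ends of the path. The geometry's own level places them at a -6.1 kcal/mol reaction energy between the minima at the two ends of the path, in electronic energy at B3LYP-D3(BJ)/def2-SVP in the gas phase. Changing the basis set alone gives a -5.9 kcal/mol reaction energy between the minima at the two ends of the path, in electronic energy at B3LYP-D3(BJ)/def2-TZVP//B3LYP-D3(BJ)/def2-SVP in the gas phase. The second level gives a -1.6 kcal/mol reaction energy between the minima at the two ends of the path, in electronic energy at M06-2X/6-311+G(d,p)//B3LYP-D3(BJ)/def2-SVP in the gas phase. For the third functional, the two basis sets give a -2.2 kcal/mol reaction energy between the minima at the two ends of the path, in electronic energy at ωB97X-D/6-311+G(d,p)//B3LYP-D3(BJ)/def2-SVP in the gas phase and a -2.9 kcal/mol reaction energy between the minima at the two ends of the path, in electronic energy at ωB97X-D/def2-TZVP//B3LYP-D3(BJ)/def2-SVP in the gas phase.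

How large is each shift of the barrier against the geometry's own level? Taking the levels in the same order, in electronic energy in the gas phase, the change from B3LYP-D3(BJ)/def2-SVP to B3LYP-D3(BJ)/def2-TZVP//B3LYP-D3(BJ)/def2-SVP raises the barrier, counted from the minimum at the reactant end of the path, by 2.9 kcal/mol. For the second level, in electronic energy in the gas phase, the change from B3LYP-D3(BJ)/def2-SVP to M06-2X/6-311+G(d,p)//B3LYP-D3(BJ)/def2-SVP raises the barrier, counted from the minimum at the reactant end of the path, by 3.3 kcal/mol. For the third functional on its first basis set, in electronic energy in the gas phase, the change from B3LYP-D3(BJ)/def2-SVP to ωB97X-D/6-311+G(d,p)//B3LYP-D3(BJ)/def2-SVP raises the barrier, counted from the minimum at the reactant end of the path, by 4.2 kcal/mol. On its second basis set, in electronic energy in the gas phase, the change from B3LYP-D3(BJ)/def2-SVP to ωB97X-D/def2-TZVP//B3LYP-D3(BJ)/def2-SVP raises the barrier, counted from the minimum at the reactant end of the path, by 4.1 kcal/mol.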